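`C=C[C:9]#[N+:5][O-:2].C/[N:4]=[CH:8]/CC(F)(F)F>>C=C[C:9]1=[N:5][O:2][C@@H:8](CC(F)(F)F)[N:4]1C`

`C=C[C:9]#[N+:5][O-:2].C/[N:4]=[CH:8]/CCC#N>>C=C[C:9]1=[N:5][O:2][C@H:8](CCC#N)[N:4]1C`

The two reactions shown share their class: either one, taken from left to right as drawn, is a 1,3-dipolar cycloaddition of a nitrile oxide to an imine.

The two structures differ at a single place: a methylene carbon on C8 bears a trifluoromethyl group in the trifluoromethyl member and a cyanomethyl group in the cyanomethyl member. On the left-hand side of each reaction stand two separate molecules: the nitrile oxide, with C9 triply bonded to N5, a formal positive charge on N5 and a formal negative charge on O2, and the imine, with a methyl group on N4 and a double bond between N4 and C8. On the right-hand side stands one molecule with a five-membered ring, running from C9 through N5, O2, C8 and N4 back to C9. In both reactions, C9-N4 forms and O2-C8 forms. C9-N5 is a double bond on the right-hand side, N4-C8 drops to a single bond, and the formal charges on N5 and O2 are gone. The changed group sits further off on both sides: C8 is an atom whose bonds change, the methylene is next to it, and the trifluoromethyl or cyanomethyl group stands on that methylene, outside the ring on the right-hand side.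

Lower means more negative or less positive, and a lower member is named only where the two differ by more than 1.0 kcal/mol; both reaction energies are defined alike: the difference between the separate, relaxed molecules of the two sides, with the left-hand side subtracted; reactants and products keep the structures optimised at B3LYP-D3(BJ)/def2-SVP, where their harmonic frequencies are computed as well; only the kind of energy changes; level and medium stay B3LYP-D3(BJ)/def2-SVP and the gas phase; each free energy is that of ideal gases at 1 atm and 298.15 K; where two molecules become one, the free motion of two is traded for vibration in one, and the entropy so lost puts the reaction energy in free energy above the electronic one. The trifluoromethyl member has a reaction energy of -40.0 kcal/mol in electronic energy, the cyanomethyl member one of -38.9 kcal/mol; the two differ by 1.1 kcal/mol, with the trifluoromethyl member the lower. In free energy the reaction energy of the trifluoromethyl member is -22.2 kcal/mol and that of the cyanomethyl member -21.3 kcal/mol; the two differ by 0.9 kcal/mol: too close to call. On paper, the cyanomethyl member's reaction forwards and the trifluoromethyl member's backwards add up to an exchange, whose energy is the cyanomethyl member's reaction energy less the trifluoromethyl member's. On going from electronic energy to free energy the reaction energy of the trifluoromethyl member shifts by +17.8 kcal/mol, the one of the cyanomethyl member by +17.6 kcal/mol; the difference was +1.1 kcal/mol and becomes +0.9 kcal/mol: a change of 0.2 kcal/mol. In this class, where 81 pairs of 67 reactions are counted, one reaction energy shifts by 17.3 kcal/mol and a pair's difference by 0.8 kcal/mol (median sizes); in eight pairs out of ten the difference changes by 1.7 kcal/mol at most; a lower member is named in electronic energy in 67 pairs; in free energy that member stays lower in 58, gives way in none, and the call is too close in 9; the pairs counted for the class include this pair. On a further pair from this class, the difference in electronic energy serves as the estimate in free energy, to within 1.7 kcal/mol eight times out of ten; of the 67 ranked pairs the ranking survives in 58; a difference changes by 0.8 kcal/mol in the median, a reaction energy on its own shifts by 17.3 kcal/mol: at least twice as much; the 1.7 kcal/mol reflects how the differences scatter, not how accurate the harmonic treatment is. In this pair the difference changes by 0.2 kcal/mol, within the rule's 1.7 kcal/mol; in electronic energy the lower reaction energy belongs to the trifluoromethyl member; in free energy the call is too close.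

How often such an estimate holds was counted on some computed cases of the class; for further cases it may hold less often.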